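Which bonds have to be made and broken in `C[S@@:3](=[O:6])[S:9][CH2:8]c1ccc(C#N)cc1>>C[S:3][OH:6].N#Cc1ccc([CH:8]=[S:9])cc1`? H8-O6 has to form, and both H8-C8 and S9-S3 have to break.

The step drawn here, read from left to right, is a syn elimination of a thiosulfinate over five centres, giving a thiocarbonyl compound and a sulfenic acid.

What sits at the reacting atoms of the reactant? S3 is a stereocentre as drawn, and it carries a methyl group, the doubly bonded O6, and S9. S9 is joined to C8, a methylene carbon. C8 bears H8, a second hydrogen, and a benzene ring with a cyano group at the para position.

Which other bonds change in the drawing? C8-S9 rises to a double bond, and S3-O6 drops to a single bond.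

What is new in the products? The sulfenic acid `C[S:3][OH:6]` has a hydroxyl group on S3, made of O6 and H8. The thiocarbonyl compound `N#Cc1ccc([CH:8]=[S:9])cc1` has S9 as a terminal sulfur, and C8 now bears a single hydrogen.

Which atoms make up the ring at the saddle point? H8, O6, S3, S9 and C8 form a ring of five atoms there.

B3LYP-D3(BJ)/def2-SVP, gas phase, for energies, geometries and harmonic frequencies alike; in this class one molecule passes through the saddle point, and both barriers count from the reactant at its lowest located minimum. The energy that vibrations keep at absolute zero, the zero-point energy, differs between starting point and saddle point: that difference is added to the electronic barrier. This step has an electronic barrier of 14.4 kcal/mol; with zero-point energy it stands at 10.9 kcal/mol: a correction of -3.5 kcal/mol. Counted over 32 of the class's steps, the correction has a median of -3.6 kcal/mol; the middle four fifths reach from -3.7 kcal/mol to -3.3 kcal/mol; the step told here lies inside that range. A margin of 0.3 kcal/mol around the electronic barrier less 3.6 kcal/mol took in at least four in five of these steps: keep it for a further step. Here: 10.8 kcal/mol with the median correction, 10.9 kcal/mol by the calculation: 0.1 kcal/mol apart, inside the margin. The def2-SVP basis is too small for the bonds of oxidised sulfur. On the same geometries the more reliable ωB97M-V/def2-TZVP gives this step an electronic barrier of 24.5 kcal/mol.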